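In `Br[C:7]#[N+:6][O-:9].CC[C:8]#[C:3]C(=O)OC>>CC[c:8]1[c:7](Br)[n:6][o:9][c:3]1C(=O)OC`, the bonds to be made are C7-C8 and O9-C3, and the drawn triple bonds C7-N6 and C8-C3 have to become ring bonds. As drawn, from left to right, this step is a 1,3-dipolar cycloaddition of a nitrile oxide to an alkyne. One reactant is a three-atom chain of C7, N6 and O9, with bromine on C7, the triple bond C7-N6, a formal positive charge on N6 and a formal negative charge on O9. The other reactant has the triple bond C8-C3, with an ethyl group on C8 and a methyl ester group on C3, attached through its carbonyl carbon. The product is an isoxazole, a five-membered ring of O9, N6, C7, C8 and C3. The new bond C7-C8 links the bromine-bearing carbon to the ethyl-bearing carbon, and the new bond O9-C3 links the oxygen to the ester-bearing carbon. The formal charges on N6 and O9 are absent from the product, which is drawn as a neutral molecule. The ring takes three atoms from the nitrile oxide and two from the alkyne. Nothing leaves: the product holds every atom of both reactants. Each reaction energy is taken between the separate, relaxed molecules of the two sides; all energies are electronic energies in the gas phase; both levels are run on one set of geometries, from B3LYP-D3(BJ)/def2-SVP. From B3LYP-D3(BJ)/def2-SVP to B3LYP-D3(BJ)/def2-TZVP this step's reaction energy goes from -89.3 kcal/mol to -83.6 kcal/mol; the shift is +5.7 kcal/mol. For this class (231 counted steps), the shift has its median at +6.5 kcal/mol; +5.4 kcal/mol to +7.7 kcal/mol holds eight of ten; this step is among those counted and lies inside that span. For a further step in this class, the reaction energy at B3LYP-D3(BJ)/def2-TZVP is estimated as the one at B3LYP-D3(BJ)/def2-SVP plus 6.5 kcal/mol; 1.2 kcal/mol is the margin, that span's farthest reach from its median; what the margin covers is the shift's spread among the counted steps, not the error of either level. Applied to this step, the rule turns -89.3 kcal/mol into -82.8 kcal/mol (plus 6.5 kcal/mol), where B3LYP-D3(BJ)/def2-TZVP gives -83.6 kcal/mol; the two values lie 0.8 kcal/mol apart, inside the margin.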